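Which of the two new bonds answers when we change the group on one aldehyde carbon? Let us draw the dimethoxymethyl case on the board: `F/[CH:4]=[CH:1]/[CH:2]=[CH2:9].COC(OC)[CH:5]=[O:6]>>COC(OC)[C@@H:5]1[CH2:9][CH:2]=[CH:1][C@@H:4](F)[O:6]1`. The diene `[CH2:9]=[CH:2]/[CH:1]=[CH:4]/F` meets the aldehyde at both of its ends: C9, the methylene end, bonds to the aldehyde carbon C5, and C4, the carbon that bears fluorine, bonds to the aldehyde oxygen O6. So a ring of six atoms closes. On the way, C5-O6 drops to a single bond, C1-C4 and C9-C2 drop to single bonds, and C2-C1 rises to a double bond.

Now the second reaction: the same diene with `[O:6]=[CH:5]c1ccccc1Cl`. The one change is the group on C5, dimethoxymethyl on one board and 2-chlorophenyl on the other. That group sits directly on an atom that gains a bond. So we write up our questions. How high is the barrier in each member? How long is each new bond at the saddle point? What charge does O6 carry? Where does the step end?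

Energies need a footing, and ours is this: the level is ωB97M-V/def2-TZVP//B3LYP-D3(BJ)/def2-SVP in the gas phase, the energies are given in electronic energy and a barrier is counted from the separated molecules, unless something else is named. With that agreed, we put the two members side by side, and from the 2-chlorophenyl member to the dimethoxymethyl member the barrier in electronic energy above the separated molecules at ωB97M-V/def2-TZVP//B3LYP-D3(BJ)/def2-SVP in the gas phase goes down by 4.0 kcal/mol, from 21.8 kcal/mol to 17.8 kcal/mol.

Next we look at each saddle point, and we fix our terms: the bond orders are of Wiberg's kind, in the IAO basis and the charges are IAO charges, at B3LYP-D3(BJ)/def2-SVP. The transition state is early in both members.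

The group stands on C5. The bond to ask about next is the one C5 gains, C9-C5. The calculation finds that C9-C5 at the transition state of the dimethoxymethyl member, 2.06 Å, is shorter than that bond at the transition state of the 2-chlorophenyl member, 2.13 Å. At the other end of the forming ring lies C4-O6, and we ask the same of it. In the optimised structures, C4-O6 at the transition state of the dimethoxymethyl member, 2.07 Å, is longer than that bond at the transition state of the 2-chlorophenyl member, 1.96 Å. Which of the two has come further in the dimethoxymethyl member? At the transition state of the dimethoxymethyl member, C4-O6 is less advanced than C9-C5.

Now O6 in each member: the structures show a charge of -0.47 e on O6 at the transition state of the dimethoxymethyl member and a charge of -0.45 e on O6 at the transition state of the 2-chlorophenyl member. On the carbons of the forming ring, the two members are about the same in the charge on C9, the charge on C4 and the charge on C5, all at the transition state.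

Where does each step end? The reaction energy in electronic energy between the separate, relaxed molecules of the two sides at ωB97M-V/def2-TZVP//B3LYP-D3(BJ)/def2-SVP in the gas phase for the dimethoxymethyl member, -40.4 kcal/mol, is lower than that for the 2-chlorophenyl member, -35.4 kcal/mol.

Beside the first pair of barriers stands a second pair: the barrier in electronic energy above the separated molecules at B3LYP-D3(BJ)/def2-SVP in the gas phase for the dimethoxymethyl member, 11.5 kcal/mol, is lower than that for the 2-chlorophenyl member, 16.6 kcal/mol.

Which distance at the transition state goes with the barrier in this pair?

In this pair the lower barrier in electronic energy above the separated molecules at ωB97M-V/def2-TZVP//B3LYP-D3(BJ)/def2-SVP in the gas phase goes with the shorter C9-C5 distance at the transition state. The members are compared by their exo transition states, and the endo ones are left out.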